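The forecaster thought first of a double hydrogen exchange between two unsaturated carbon pairs. As drawn, the reactants are the alkyne `C#CC` and the alkene `C=CCN`, and the products are the alkene `C=CC` and the alkyne `C#CCN`. With labels the step is `C[C:1]#[CH:8].NC[CH:6]=[CH2:4]>>C[CH:1]=[CH2:8].NC[C:6]#[CH:4]`. Four bonds to hydrogen change between the two sides. C1-H6 forms and C8-H4 forms on the methyl-bearing partner. C6-H6 breaks and C4-H4 breaks on the partner that carries the aminomethyl group. The six reacting atoms, four carbons and two hydrogens, make up a ring at the saddle point.

The forecaster reasoned that dehydrogenating one carbon pair should cost about what hydrogenating the other returns. It reasoned that the methyl and aminomethyl groups, one bond from the reacting carbons, would disturb this balance only weakly. The forecaster assumed that the amine would play no part as base or nucleophile. From an exchange so evenly balanced the forecaster inferred that the transition state should be central, and that each hydrogen would sit roughly equally distant from its old and its new carbon.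

On the barrier, the forecaster argued that two carbon-hydrogen bonds would have to stretch before the new ones could repay the cost. It reasoned that the cyclic arrangement would receive no polar assistance, so the barrier was expected to lie above the range of ordinary polar or radical steps. On the two forming bonds, the forecaster judged that the contact between the two substituted carbons would be the more encumbered one. It therefore expected C1-H6 to be marginally longer than C8-H4 at the transition state.

The geometry comes before the energies. At the saddle point the calculation gives 1.37 Å for C1-H6 and 1.36 Å for C8-H4 and 1.36 Å for C6-H6 and 1.37 Å for C4-H4 at the transition state. How far each bond has changed is a matter of bond orders, and here charges are IAO charges and bond orders are Wiberg bond orders in the IAO basis, at B3LYP-D3(BJ)/def2-SVP on the data set's geometries. For the two forming bonds the calculation gives a bond order of 0.46 for C1-H6 at the transition state and a bond order of 0.47 for C8-H4. For the two breaking bonds, the bond order of C6-H6 at the transition state, 0.46, and that of C4-H4, 0.47, are about the same. The two carbon-carbon bonds of the ring show a bond order of 2.27 for C6-C4 at the transition state and a bond order of 2.28 for C1-C8. Expressed as shares of the whole change, the four forming and breaking bonds have made 50% of their change in bond order on average, and at the transition state, C1-H6, C8-H4, C6-H6 and C4-H4 are about equally far along. The same analysis yields a synchronicity of 0.99 at the transition state. The charges on the two hydrogens in the ring are 0.12 e on H6 at the transition state and 0.14 e on H4.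

The energies need their convention stated: the level is B3LYP-D3/TZVP in the gas phase and the energies are given in electronic energy, unless something else is named; a barrier is counted from the separate reactants, each as the data set optimised it on its own. The energies are the RGD1 data set's own, at B3LYP-D3/TZVP; the set assigned the saddle point to this reaction with a trained classifier and reports no path followed from it at a DFT level; bond orders and charges are ours, at B3LYP-D3(BJ)/def2-SVP on the data set's geometries. What is shown, then, is a saddle point with its two sides, within the limits of that assignment. For the forward direction the calculation gives a barrier of 55.4 kcal/mol in electronic energy at B3LYP-D3/TZVP in the gas phase (above the separate reactants, each as the data set optimised it on its own). The balance between the two sides is a reaction energy of 1.0 kcal/mol in electronic energy at B3LYP-D3/TZVP in the gas phase (between the molecules of the two sides, each as the data set optimised it on its own). For the back reaction the calculation gives a reverse barrier of 54.5 kcal/mol in electronic energy at B3LYP-D3/TZVP in the gas phase (above the separate products, each as the data set optimised it on its own).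

The guesses can now be taken one at a time. On the height of the barrier, the blind forecast of 55.0 kcal/mol for the barrier in electronic energy at B3LYP-D3/TZVP in the gas phase (above the separate reactants, each as the data set optimised it on its own) came out 0.4 kcal/mol too low, which counts as a hit. On the position of the saddle point between the two sides, the blind forecast that the transition state would be central holds: this is a central transition state. On the bond between the substituted alkyne carbon and its incoming hydrogen, the blind forecast of 1.46 Å for C1-H6 at the transition state came out 0.09 Å too long, which counts as a hit. On the bond at the terminal carbon, the forecast of 1.42 Å for C8-H4 came out 0.06 Å too long, which counts as a hit.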